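On seeing `C/[CH:5]=[CH:9]\O.N[NH:8][CH3:4]>>C[CH:5]([C@@H:9](O)[NH:8]N)[CH3:4]`, the forecaster thought of a four-center addition of a carbon-nitrogen single bond across a carbon-carbon double bond. Partner A is `[CH3:4][NH:8]N`, which bears C4 and N8, and partner B is `C/[CH:5]=[CH:9]\O`, which bears C5 and C9. The drawing is easy to read. In partner A the methyl carbon C4 sits on N8, and N8 also carries an amino group. In partner B a double bond joins C5 and C9, with a methyl group on C5 and a hydroxyl group on C9. Two bonds form, C4-C5 and N8-C9, while C4-N8 breaks and C9-C5 drops to a single bond.

The forecaster reasoned that four electrons in such a cycle could not overlap well in the plane. It concluded that the exchange would have to pass through a tight transition state. A methyl group was expected to offer no low-lying orbitals for relief, and N8 should be a poor leaving partner for a carbon fragment. The forecaster expected the oxygen on C9 and the amino group on N8 to ease the climb somewhat, but it judged that they could not rescue the process. The forecaster pictured a four-membered ring at the transition state. C4-C5 should still be long because transfer of the methyl group to carbon would trail, and N8-C9 should be the shorter because the oxygen-bearing carbon would already attract nitrogen. The forecaster concluded that the forming bonds and the breaking bond should each stand near the middle of their change, which would make the transition state central.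

Now for the saddle point as the calculation has it, beginning with the methyl carbon and its new partner. The optimised structure has C4-C5 measuring 2.51 Å at the transition state, against C4-C5 measuring 1.53 Å at the product end of the path. The blind forecast of 2.20 Å for C4-C5 at the transition state came out 0.31 Å too short. The bond from nitrogen to the oxygen-bearing carbon is next. There the geometry shows N8-C9 measuring 1.58 Å, against N8-C9 measuring 1.46 Å at the product end of the path. On this second contact, the blind forecast of 2.00 Å for N8-C9 at the transition state came out 0.42 Å too long. The third length belongs to the bond that breaks, and here the path runs from C4-N8 measuring 1.46 Å at the reactant end of the path to C4-N8 measuring 1.96 Å at the transition state. N8-C9 at the transition state, 1.58 Å, is shorter than C4-N8, 1.96 Å.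

What does it cost to reach this structure? For the energies, unless something else is named, an energy here is an electronic energy at B3LYP-D3(BJ)/def2-SVP in the gas phase, and a barrier is counted from the separated molecules. Frontier orbitals come first. The gap from the HOMO of partner A to the LUMO of partner B at B3LYP-D3(BJ)/def2-SVP, 7.2 eV, and the gap from the HOMO of partner B to the LUMO of partner A at B3LYP-D3(BJ)/def2-SVP, 7.3 eV, are about the same. Now the height of the climb. One figure is a barrier in electronic energy above the separated molecules at M06-2X/def2-TZVP//B3LYP-D3(BJ)/def2-SVP in the gas phase that comes to 79.4 kcal/mol. Beside that stands a barrier in electronic energy above the separated molecules at ωB97M-V/def2-TZVP//B3LYP-D3(BJ)/def2-SVP in the gas phase that comes to 79.0 kcal/mol. The last of the three is a barrier in electronic energy above the separated molecules at B3LYP-D3(BJ)/def2-SVP in the gas phase that comes to 73.0 kcal/mol. The blind forecast of 68.0 kcal/mol for the barrier in electronic energy above the separated molecules at B3LYP-D3(BJ)/def2-SVP in the gas phase came out 5.0 kcal/mol too low.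

How far has each bond come at this point? Charges are IAO charges and bond orders are Wiberg bond orders in the IAO basis. The structure carries C4-C5 with a bond order of 0.39 at the transition state and N8-C9 with a bond order of 0.78, beside C4-N8 with a bond order of 0.50. For the old double bond the calculation has C9-C5 with a bond order of 1.14. Charge passes between the molecules as well: partner A has given up 0.17 e of charge at the transition state, and partner B has taken up 0.17 e of charge at the transition state. At the oxygen-bearing carbon the path goes from 0.05 e on C9 at the reactant end of the path to 0.20 e on C9 at the transition state. Set against the finished bonds, C4-C5 has covered 39% of the way to its product bond order. N8-C9 has covered 80% of the way to its product bond order, and C4-N8 has covered 51% of the way to its product bond order. N8-C9 is thus further along than the forecaster expected when it put each bond near the middle of its change. On average the three forming and breaking bonds stand at 57% of their change in bond order. As for the look of the saddle point, the blind forecast that the transition state would be central holds: the saddle point is central.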